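`C[CH2:4][C:6](=O)[NH:7]CO`

Note to self: start from the ring of four reacting atoms at the saddle point, C4, C6, N7 and H7, in this step: `C[CH2:4][C:6](=O)[NH:7]CO>>O=[C:6]=[N:7]CO.C[CH3:4]`. A carbon-hydrogen bond forms, a carbon-carbon bond breaks, a hydrogen-nitrogen bond breaks and a carbon-nitrogen single bond becomes a double bond: this step and the other members of its class, steps that start from one molecule, taken from two public data sets and computed anew, share this pattern of bonds. The sorting looks at the changing bonds and at which of them share an atom, at nothing beyond in the molecule; the members hold up to 9 non-hydrogen atoms.

The reactant is a secondary amide of propanoic acid with a hydroxymethyl group on the nitrogen. Get the atoms straight. C6 is the carbonyl carbon: it carries the carbonyl oxygen, has no hydrogen, and is joined to C4 on one side and N7 on the other. C4 is the methylene carbon of the ethyl group, with two hydrogens and a methyl group besides its link to C6. N7 carries C6, the hydroxymethyl carbon and one hydrogen, H7. Now the changes. N7-H7 breaks and C4-H7 forms, so the hydrogen on nitrogen ends up on the methylene carbon. C4-C6 breaks in the same step, and N7-C6 rises to a double bond. One molecule gives two. C4 now bears the former H7 where C6 used to be, which makes ethane. The other product is hydroxymethyl isocyanate: C6 has double bonds to oxygen and to N7, and N7 has no hydrogen left.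

B3LYP-D3(BJ)/def2-SVP, gas phase, for energies, geometries and harmonic frequencies alike; in this class one molecule passes through the saddle point, and both barriers count from the minimum at the reactant end of the path. A barrier with zero-point energy is the electronic barrier plus the change in the energy that vibrations retain at absolute zero. With zero-point energy the barrier of this step reads 81.2 kcal/mol, in electronic energy 87.0 kcal/mol: they differ by the correction, -5.8 kcal/mol. -5.1 kcal/mol is the median correction over 163 of the class's steps, and -6.6 kcal/mol to -3.5 kcal/mol holds four in five of them; the step told here lies inside that range. With only the electronic barrier of a further step in hand: take off 5.1 kcal/mol, keep 1.6 kcal/mol as margin; at least four of five counted steps lay inside. 87.0 kcal/mol less 5.1 kcal/mol leaves 81.9 kcal/mol; computed: 81.2 kcal/mol; the gap, 0.7 kcal/mol, lies inside the margin.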